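Question: for the cycloaddition `Br/[CH:7]=[CH:3]/[CH:9]=[CH2:1].O=C1C=CC(=O)[CH:6]=[C:4]1Cl>>O=C1C=CC(=O)[C@H:6]2[C@@H:7](Br)[CH:3]=[CH:9][CH2:1][C@@:4]12Cl`, how does the computed barrier depend on the level at which the energy is evaluated?

The bonds change within a ring of six reacting atoms at the saddle point, made up of C1, C9, C3 and C7 of the diene `[CH2:1]=[CH:9]/[CH:3]=[CH:7]/Br` and of C4 and C6 of the quinone `O=C1C=CC(=O)[C:4](Cl)=[CH:6]1`; its shape is endo. Two bonds form. C1-C4 forms between the methylene end of the diene and the ring carbon that bears chlorine. C7-C6 forms between the carbon that bears bromine and the neighbouring ring carbon that bears hydrogen. C1-C9 drops to a single bond, C3-C7 drops to a single bond and C4-C6 drops to a single bond, while C9-C3 rises to a double bond. The product `O=C1C=CC(=O)[C@:4]2(Cl)[CH2:1][CH:9]=[CH:3][C@H:7](Br)[C@H:6]12` holds a new six-membered carbon ring fused to the quinone ring along C4-C6.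

The saddle point and the minima on both sides were optimised at B3LYP-D3(BJ)/def2-SVP in the gas phase, and every other level is a single point on those structures. As convention, the level is B3LYP-D3(BJ)/def2-SVP in the gas phase and the energies are given in electronic energy, unless something else is named; a barrier is counted from the separated molecules. What does each change of level do to the barrier, and which values result? What becomes of the reaction energy?

The shifts are told ahead of the barriers, with the small basis set taken ahead of the large one. In the calculation, going from B3LYP-D3(BJ)/def2-SVP to ωB97X-D/def2-SVP//B3LYP-D3(BJ)/def2-SVP, in electronic energy in the gas phase, raises the barrier, counted from the separated molecules, by 5.2 kcal/mol. For the next level, going from B3LYP-D3(BJ)/def2-SVP to M06-2X/def2-TZVP//B3LYP-D3(BJ)/def2-SVP, in electronic energy in the gas phase, raises the barrier, counted from the separated molecules, by 6.9 kcal/mol. Finally, going from B3LYP-D3(BJ)/def2-SVP to ωB97M-V/def2-TZVP//B3LYP-D3(BJ)/def2-SVP, in electronic energy in the gas phase, raises the barrier, counted from the separated molecules, by 7.1 kcal/mol.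

Now the barriers themselves. The geometry's own level gives a barrier of 9.2 kcal/mol in electronic energy above the separated molecules at B3LYP-D3(BJ)/def2-SVP in the gas phase. The single points yield a barrier of 14.4 kcal/mol in electronic energy above the separated molecules at ωB97X-D/def2-SVP//B3LYP-D3(BJ)/def2-SVP in the gas phase. Next comes a barrier of 16.1 kcal/mol in electronic energy above the separated molecules at M06-2X/def2-TZVP//B3LYP-D3(BJ)/def2-SVP in the gas phase. The series closes with a barrier of 16.3 kcal/mol in electronic energy above the separated molecules at ωB97M-V/def2-TZVP//B3LYP-D3(BJ)/def2-SVP in the gas phase.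

The reaction energies come in the same order. The optimisation level has a reaction energy in electronic energy between the separate, relaxed molecules of the two sides at B3LYP-D3(BJ)/def2-SVP in the gas phase that comes to -44.1 kcal/mol. Next stands a reaction energy in electronic energy between the separate, relaxed molecules of the two sides at ωB97X-D/def2-SVP//B3LYP-D3(BJ)/def2-SVP in the gas phase that comes to -49.6 kcal/mol. Then there is a reaction energy in electronic energy between the separate, relaxed molecules of the two sides at M06-2X/def2-TZVP//B3LYP-D3(BJ)/def2-SVP in the gas phase that comes to -40.3 kcal/mol. The remaining single points give a reaction energy in electronic energy between the separate, relaxed molecules of the two sides at ωB97M-V/def2-TZVP//B3LYP-D3(BJ)/def2-SVP in the gas phase that comes to -44.1 kcal/mol.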